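Put yourself in the forecaster's seat for a moment. It could see the structures, the bonds that change, the level, the medium and the question asked; it could see no number of the calculation. Here is the step as drawn: `CC(C)(C)/[CH:2]=[CH:4]/[CH2:9][O:5][C:1](C(F)(F)F)=[NH:6]>>CC(C)(C)[C@@H:2]([CH:4]=[CH2:9])[NH:6][C:1](C(F)(F)F)=[O:5]`.

What can you read off the left side? C2 carries the tert-butyl group and a double bond to C4. C4 is joined to the methylene carbon C9, C9 to O5 and O5 to C1, and C1 carries the trifluoromethyl group and a double bond to N6. Now look across the arrow. N6-C2 is a new bond, and O5-C9 is lost. C9-C4 rises to a double bond while C4-C2 drops to a single bond. At the other end of the chain, C1-O5 rises to a double bond while N6-C1 drops to a single bond. The step drawn here, read from left to right, is a [3,3]-sigmatropic rearrangement of an allylic imidate to an amide (the Overman type).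

What would you conclude from the structures alone? The forecaster reasoned that a carbon-nitrogen double bond would be traded for a stronger carbon-oxygen double bond, with the nitrogen lone pair gaining conjugation into the carbonyl. It concluded that the step should be strongly downhill and that the transition state should be early. The breaking bond O5-C9 was expected to be stretched only moderately, and the forming bond N6-C2 was expected to be still long. The forecaster thought the tert-butyl group on C2 would stand in the way of N6, and it expected that group to lengthen the forming bond somewhat and to add to the barrier. It thought the effects of the trifluoromethyl group on N6 and on the carbon-oxygen bond would roughly cancel. The forecaster judged that a neutral imidate with no acid or metal catalyst would need real activation, and it reasoned from there to a single figure for the barrier.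

Now turn to the calculation, and take its terms along: energies are given in electronic energy at PBE0-D3(BJ)/def2-TZVP//B3LYP-D3(BJ)/def2-SVP in the gas phase, unless something else is named, and a barrier is counted from the reactant at its lowest located minimum. How high is the climb? The calculation gives a barrier in electronic energy above the reactant at its lowest located minimum at PBE0-D3(BJ)/def2-TZVP//B3LYP-D3(BJ)/def2-SVP in the gas phase that comes to 33.2 kcal/mol. The blind forecast of 28.0 kcal/mol for the barrier in electronic energy above the reactant at its lowest located minimum at PBE0-D3(BJ)/def2-TZVP//B3LYP-D3(BJ)/def2-SVP in the gas phase lies 5.2 kcal/mol under the calculated value. And the balance of the whole step? Here you have a reaction energy in electronic energy between the separate, relaxed molecules of the two sides at PBE0-D3(BJ)/def2-TZVP//B3LYP-D3(BJ)/def2-SVP in the gas phase that comes to -16.6 kcal/mol.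

What does the saddle point look like? The reacting atoms form a ring of six atoms there, in a chair. The motion across it comes with a single imaginary frequency of 365i cm-1. Take the breaking bond next, where the optimised structures have O5-C9 at 1.45 Å at the reactant end of the path and O5-C9 at 2.03 Å at the transition state. The forecast of 1.98 Å for O5-C9 is 0.05 Å shorter than the calculated value and counts as a hit. The forming bond stands as N6-C2 at 2.25 Å. The forecast of 2.20 Å for N6-C2 is 0.05 Å shorter than the calculated value and counts as a hit. The path ends with N6-C2 at 1.47 Å at the product end of the path.

Lengths are one scale; electrons give you another. The charges are IAO charges and the bond orders are of Wiberg's kind, in the IAO basis, at B3LYP-D3(BJ)/def2-SVP. Look at the atoms that change partners: O5 has -0.32 e on O5 at the reactant end of the path and -0.44 e on O5 at the transition state, and C2 has -0.10 e on C2 at the reactant end of the path and 0.01 e on C2 at the transition state. At C1 you find a bond order of 1.41 for C1-O5 and a bond order of 1.54 for N6-C1. Along the carbon chain you find a bond order of 1.46 for C9-C4 and a bond order of 1.46 for C4-C2. The two bonds on the lists of forming and breaking show a bond order of 0.28 for N6-C2 and a bond order of 0.33 for O5-C9.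

So how far has each of these two come? N6-C2 has covered 29% of the way to its product bond order, and O5-C9 has covered 63% of the way to its product bond order. On average the two forming and breaking bonds stand at 46% of their change in bond order. At the transition state, N6-C2 is less advanced than O5-C9, and along the path the bonds change in one stage. Of the stretching of the two forming and breaking bonds in the imaginary mode, O5-C9 makes up 58%. The blind forecast that the transition state would be early does not hold: this is a central transition state.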